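`Cl[c:3]1o[cH:2][cH:9][cH:8]1.N#C[C:5](C#N)=[CH2:4]`

Let us start with the bonds. C3-C5 forms and C2-C4 forms; these are the two new bonds. Around them, C3-C8 drops to a single bond, C9-C2 drops to a single bond, C5-C4 drops to a single bond, and C8-C9 rises to a double bond. The chlorine sits on C3 of the five-membered ring `Cl[c:3]1o[cH:2][cH:9][cH:8]1`, and both cyano groups sit on C5 of `N#C[C:5](C#N)=[CH2:4]`, so the carbon that carries chlorine joins the carbon that carries the two cyano groups, while the methylene end C4 goes to C2. At the saddle point the reacting atoms form a ring of six atoms, and what comes out is `N#C[C:5]1(C#N)[C@:3]2(Cl)O[C@@H:2]([CH:9]=[CH:8]2)[CH2:4]1`.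

How high is the barrier? And which number do we mean when we say that word? We fix a convention before we write anything on the board: energies are given in electronic energy at ωB97M-V/def2-TZVP//B3LYP-D3(BJ)/def2-SVP in the gas phase, unless something else is named, and a barrier is counted from the separated molecules.

With that convention we write down a 12.0 kcal/mol barrier in electronic energy above the separated molecules at ωB97M-V/def2-TZVP//B3LYP-D3(BJ)/def2-SVP in the gas phase. Now we walk through the kinds of energy. With the vibrational ground state included, we have a 13.2 kcal/mol barrier in electronic energy with zero-point energy above the separated molecules at ωB97M-V/def2-TZVP//B3LYP-D3(BJ)/def2-SVP in the gas phase. The thermal terms then give a 12.7 kcal/mol barrier in enthalpy above the separated molecules at ωB97M-V/def2-TZVP//B3LYP-D3(BJ)/def2-SVP in the gas phase. The next kind is a different matter: the computed value is a 25.9 kcal/mol barrier in free energy (harmonic, 1 atm) above the separated molecules at ωB97M-V/def2-TZVP//B3LYP-D3(BJ)/def2-SVP in the gas phase. On the geometry's own level we can write the step directly: going from electronic energy to free energy (harmonic, 1 atm) at B3LYP-D3(BJ)/def2-SVP in the gas phase raises the barrier, counted from the separated molecules, by 14.0 kcal/mol.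

What about the soft vibrations? In the treatment after Grimme, the entropy of each vibration is placed between that of a harmonic oscillator and that of a free rotor, closer to the rotor the softer the vibration is, while zero-point energy and enthalpy stay harmonic. Treated this way, the saddle point shows a 26.5 kcal/mol barrier in free energy (low modes after Grimme, 1 atm) above the separated molecules at ωB97M-V/def2-TZVP//B3LYP-D3(BJ)/def2-SVP in the gas phase. Changing the standard state, we get a 24.6 kcal/mol barrier in free energy (low modes after Grimme, 1 M) above the separated molecules at ωB97M-V/def2-TZVP//B3LYP-D3(BJ)/def2-SVP in the gas phase, and with harmonic entropies throughout we note a 24.0 kcal/mol barrier in free energy (harmonic, 1 M) above the separated molecules at ωB97M-V/def2-TZVP//B3LYP-D3(BJ)/def2-SVP in the gas phase.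

Now we keep the geometries and change the level. Side by side, the barrier in electronic energy above the separated molecules in the gas phase, always with the saddle point and the minima on both sides as optimised at B3LYP-D3(BJ)/def2-SVP, comes to 6.1 kcal/mol at B3LYP-D3(BJ)/def2-SVP, 5.7 kcal/mol at B3LYP-D3(BJ)/6-31G(d), 9.2 kcal/mol at M06-2X/6-31G(d), 10.7 kcal/mol at ωB97X-D/6-311+G(d,p) and 12.0 kcal/mol at ωB97M-V/def2-TZVP. Against the geometry's own level, in electronic energy in the gas phase, the change from B3LYP-D3(BJ)/def2-SVP to B3LYP-D3(BJ)/6-31G(d)//B3LYP-D3(BJ)/def2-SVP moves the barrier, counted from the separated molecules, by 0.4 kcal/mol, which counts as about the same. Next on the board, in electronic energy in the gas phase, the change from B3LYP-D3(BJ)/def2-SVP to M06-2X/6-31G(d)//B3LYP-D3(BJ)/def2-SVP raises the barrier, counted from the separated molecules, by 3.1 kcal/mol. And then, in electronic energy in the gas phase, the change from B3LYP-D3(BJ)/def2-SVP to ωB97X-D/6-311+G(d,p)//B3LYP-D3(BJ)/def2-SVP raises the barrier, counted from the separated molecules, by 4.6 kcal/mol.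

What does a medium around the molecules do? For toluene, going from the gas phase to a conductor-like polarizable continuum model of toluene at B3LYP-D3(BJ)/def2-SVP, in electronic energy, lowers the barrier, counted from the separated molecules, by 2.0 kcal/mol, and going from the gas phase to the SMD (solvation model based on density) continuum model of toluene at B3LYP-D3(BJ)/def2-SVP, in electronic energy, lowers the barrier, counted from the separated molecules, by 1.8 kcal/mol. For acetonitrile, going from the gas phase to a conductor-like polarizable continuum model of acetonitrile at B3LYP-D3(BJ)/def2-SVP, in electronic energy, lowers the barrier, counted from the separated molecules, by 3.9 kcal/mol, and going from the gas phase to the SMD (solvation model based on density) continuum model of acetonitrile at B3LYP-D3(BJ)/def2-SVP, in electronic energy, lowers the barrier, counted from the separated molecules, by 4.5 kcal/mol.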